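I start with the drawing: `O=[C:8]=[CH2:2].CC(C)[C:9](C)=[C:5]=O>>CC(C)[C@:9]1(C)[C:8](=O)[CH2:2][C:5]1=O`. C2 carries two hydrogens. C8, its neighbour, carries only its oxygen. In the other ketene, C9 carries a methyl group and an isopropyl group, and its neighbour C5 carries only its oxygen. Now the changes. C2-C5 forms. C8-C9 forms. C2-C8 drops to a single bond. C9-C5 drops to a single bond. Both oxygens stay on their carbons. The drawn product has a four-membered ring. Going round it, I meet C9, C8, C2 and C5.

The step drawn here, read from left to right, is a [2+2] cycloaddition of two ketenes to a cyclobutane-1,3-dione.

That settles the drawing. I now take one saddle point and put my questions to it. How high is it? From which starting point do I count? What happens to the number when the geometries stay and the method changes? Where does the step end?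

I fix my terms now: the level is ωB97M-V/def2-TZVP//B3LYP-D3(BJ)/def2-SVP in the gas phase and the energies are given in electronic energy, unless something else is named; a barrier is counted from the separated molecules. The saddle point has a barrier in electronic energy above the separated molecules at ωB97M-V/def2-TZVP//B3LYP-D3(BJ)/def2-SVP in the gas phase that comes to 23.3 kcal/mol. Now I move my starting point to the pair of molecules already lying together. The same saddle point has a barrier in electronic energy above the complex of the two partners at ωB97M-V/def2-TZVP//B3LYP-D3(BJ)/def2-SVP in the gas phase that comes to 26.5 kcal/mol. I want that gap between the two starting points at the geometry's own level too.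

Counted from the complex of the two partners the barrier in electronic energy at B3LYP-D3(BJ)/def2-SVP in the gas phase is 5.5 kcal/mol higher than counted from the separated molecules. Keep basis-set superposition in mind: with a double-zeta basis, partners that sit close use each other's basis functions, so the complex and the saddle point both come out a few kcal/mol too low relative to the separated molecules.

Next I hold the geometries fixed and change only the method. What does each method give?

The barrier in electronic energy above the separated molecules in the gas phase, always with the saddle point and the minima on both sides as optimised at B3LYP-D3(BJ)/def2-SVP, comes to 18.8 kcal/mol at B3LYP-D3(BJ)/def2-SVP, 21.5 kcal/mol at B3LYP-D3(BJ)/def2-TZVP, 23.7 kcal/mol at M06-2X/def2-TZVP, 22.1 kcal/mol at ωB97X-D/6-311+G(d,p) and 23.3 kcal/mol at ωB97M-V/def2-TZVP. I take them one at a time against the geometry's own level. I stay with the same functional and change the basis set: set against B3LYP-D3(BJ)/def2-SVP, B3LYP-D3(BJ)/def2-TZVP//B3LYP-D3(BJ)/def2-SVP raises the barrier, counted from the separated molecules, by 2.6 kcal/mol, both in electronic energy in the gas phase. I change the functional as well: set against B3LYP-D3(BJ)/def2-SVP, M06-2X/def2-TZVP//B3LYP-D3(BJ)/def2-SVP raises the barrier, counted from the separated molecules, by 4.8 kcal/mol, both in electronic energy in the gas phase. One more pairing of functional and basis set remains: set against B3LYP-D3(BJ)/def2-SVP, ωB97X-D/6-311+G(d,p)//B3LYP-D3(BJ)/def2-SVP raises the barrier, counted from the separated molecules, by 3.3 kcal/mol, both in electronic energy in the gas phase.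

That leaves the last question. Where does the path end, once the ring is closed?

The step has a reaction energy in electronic energy between the minima at the two ends of the path at B3LYP-D3(BJ)/def2-SVP in the gas phase that comes to -24.0 kcal/mol. It also has a reaction energy in electronic energy between the minima at the two ends of the path at ωB97M-V/def2-TZVP//B3LYP-D3(BJ)/def2-SVP in the gas phase that comes to -25.4 kcal/mol.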